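Take the step as drawn, and look at what sits on the reacting atoms: `C1COC(/[CH:7]=[CH:5]/[CH2:9][N:8]=[N+:1]=[N-:3])O1>>C1COC([C@@H:7]([N:3]=[N+:1]=[N-:8])[CH:5]=[CH2:9])O1`. As drawn, from left to right, this step is a [3,3]-sigmatropic shift of an allylic azide (Winstein rearrangement).

What do you see on the left? C9 is a methylene carbon that carries the azide group through N8, and the azide chain runs N8, N1, N3, with N3 at its free end. C9 is joined to C5, and C5 holds a double bond to C7, drawn trans. What sits on C7? One hydrogen and a carbon of a five-membered ring made of three carbons and two oxygens; this ring carbon stands between the two oxygens. Now the right side. C7 carries the azide group through N3, beside its hydrogen and that same ring carbon, and the drawing gives C7 a defined configuration. N8 is now the free end of the azide chain. Which bonds are new and which are gone? N3-C7 forms and N8-C9 breaks. C5-C7 drops to a single bond, and C9-C5 rises to a double bond, which makes C5 and C9 a vinyl group on C7.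

The geometries come from B3LYP-D3(BJ)/def2-SVP and stay the same at both levels; by reaction energy is meant the difference between the reactant and the product, each at its lowest located minimum; all energies are electronic energies in the gas phase. For this step the calculation gives a reaction energy of -0.1 kcal/mol at B3LYP-D3(BJ)/def2-SVP and of 0.3 kcal/mol at ωB97M-V/def2-TZVP, a shift of +0.4 kcal/mol; so the reaction energy changes sign with the level. Within the class, over 108 counted steps, the shift has a median of -1.6 kcal/mol, eight of ten from -2.5 kcal/mol to -0.5 kcal/mol; this step, one of those counted, lies over that span. For a further step in this class, the estimate of the reaction energy at ωB97M-V/def2-TZVP is the value at B3LYP-D3(BJ)/def2-SVP less 1.6 kcal/mol, give or take 1.1 kcal/mol (how far the span above reaches from its median); it is the shift's spread that the margin measures: how near either level comes to the true value is another matter. On this step: -0.1 kcal/mol less 1.6 kcal/mol gives -1.7 kcal/mol; at ωB97M-V/def2-TZVP the calculation gives 0.3 kcal/mol; 2.0 kcal/mol apart, outside the margin.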